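What can I read off these two molecules, atom by atom, before any number comes in?

Start with the groups on the reacting atoms, which the drawing shows plainly: `COC[C:3](COC)=[C:8]=O.C[C:2]#[CH:4]>>COC[C:3]1(COC)[C:8](=O)[CH:4]=[C:2]1C`. As drawn, from left to right, this step is a [2+2] cycloaddition of a ketene with an alkyne to a cyclobutenone.

In the ketene, C3 carries two methoxymethyl groups, each attached through its methylene carbon, and C3 has a double bond to C8. C8 is the carbon that bears the oxygen. In propyne, the second molecule, C2 and C4 are joined by a triple bond; C2 bears the methyl group and C4 bears the hydrogen at the end of the alkyne. The two ends of the alkyne differ, and so do the two reacting carbons of the ketene.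

Two bonds form. The new bond C3-C2 joins the carbon with the two methoxymethyl groups to the carbon with the methyl group. The new bond C8-C4 joins the carbon bearing the oxygen to the carbon bearing the hydrogen. C3-C8 drops to a single bond. C4-C2, a triple bond in propyne, is a double bond in the product.

The product is a single molecule, a four-membered ring carrying a ketone. C3, the ring carbon beside the ketone, holds both methoxymethyl groups, and the methyl group on C2 stands on the neighbouring ring atom.

In this class two molecules become one; geometries, harmonic frequencies and energies are all computed at B3LYP-D3(BJ)/def2-SVP in the gas phase; both reaction energies are differences between the separate, relaxed molecules of the two sides, product side less reactant side. A correction of +3.8 kcal/mol leads from this step's reaction energy of -45.5 kcal/mol in electronic energy to -41.7 kcal/mol with zero-point energy. Every vibration keeps some energy even at absolute zero, its zero-point energy; one molecule made from two has more vibrations than the two had together. Taking every class together, over 22,029 computed steps in which two molecules become one, none larger than 28 non-hydrogen atoms, +4.5 kcal/mol is the median correction, and from +3.4 kcal/mol to +5.6 kcal/mol lie four in five; a step of an unknown class can go by this: add 4.5 kcal/mol to its electronic reaction energy, give or take 1.1 kcal/mol. That count is mostly of cycloadditions, though, and a whole class of any kind can lie outside its margin. Within the class, over 76 counted steps, the correction has its median at +4.0 kcal/mol; +3.5 kcal/mol to +5.2 kcal/mol holds four of five; this step's own correction lies inside that range. On a further step of the class the estimate of the reaction energy with zero-point energy is its electronic reaction energy plus 4.0 kcal/mol, give or take 1.2 kcal/mol (how far that range reaches from its median); what the margin covers is the correction's spread, not the error of a reaction energy. Here the rule by the count of molecules yields -41.0 kcal/mol and the calculation -41.7 kcal/mol: a gap of 0.7 kcal/mol, inside that rule's margin of 1.1 kcal/mol. By the class's rule the estimate is -45.5 kcal/mol plus 4.0 kcal/mol, or -41.5 kcal/mol: a gap of 0.2 kcal/mol to the computed -41.7 kcal/mol, inside that rule's margin of 1.2 kcal/mol; of the two the class's rule lands nearer.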